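What is the barrier of this step, and how many numbers can one saddle point carry?

Let us read the drawing together: `COC(=O)[C@:3]12[C@@](C)(C=O)C[C@H:4]([CH:2]=[CH:9]1)[O:8][C:6]2=O>>COC(=O)[C:3]1=[CH:9][CH:2]=[CH:4]C[C@]1(C)C=O.O=[C:6]=[O:8]`. C3 carries the ester group, and one of its neighbours is a quaternary carbon bearing a methyl group and an aldehyde group. C3 also holds C6, a carbonyl carbon bound to O8, and O8 is bound to C4. C4 carries one hydrogen and sits beside a methylene carbon. The other bridge between C3 and C4 is made of C9 and C2, joined by a double bond.

As drawn, from left to right, this step is a retro-Diels-Alder loss of carbon dioxide from the bicyclic adduct of a 2-pyrone and an alkene.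

Two bonds break, C3-C6 and C4-O8, and C6 leaves with O8 as carbon dioxide. O8-C6 rises to a double bond. In the remaining ring, C3-C9 rises to a double bond, C2-C4 rises to a double bond, and C9-C2 drops to a single bond.

From the structures one would expect the ester group on C3 to stabilise the new double bond there. The forecaster reasoned that this conjugation should take something off a generic barrier for expelling carbon dioxide from a bridged lactone. The forecaster reasoned that carbon dioxide and an ester-conjugated diene should make the step clearly exothermic. Opening the bicyclic skeleton was thought to add to that driving force.

Now for the height you asked about. Every energy needs its terms, and here the level is ωB97M-V/def2-TZVP//B3LYP-D3(BJ)/def2-SVP in the gas phase and the energies are given in electronic energy, unless something else is named; a barrier is counted from the reactant at its lowest located minimum. On those terms the step has a barrier of 35.4 kcal/mol in electronic energy above the reactant at its lowest located minimum at ωB97M-V/def2-TZVP//B3LYP-D3(BJ)/def2-SVP in the gas phase. The blind forecast of 31.0 kcal/mol for the barrier in electronic energy above the reactant at its lowest located minimum at ωB97M-V/def2-TZVP//B3LYP-D3(BJ)/def2-SVP in the gas phase lies 4.4 kcal/mol under the calculated value.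

Next comes your second question, how many numbers one saddle point can carry. Keep the structures fixed and change only the method behind the energy. On the geometries optimised at B3LYP-D3(BJ)/def2-SVP, the saddle point's and those of the minima on both sides, the barrier in electronic energy above the reactant at its lowest located minimum in the gas phase comes to 28.6 kcal/mol at B3LYP-D3(BJ)/def2-SVP, 35.8 kcal/mol at ωB97X-D/def2-SVP, 34.2 kcal/mol at ωB97X-D/def2-TZVP and 35.4 kcal/mol at ωB97M-V/def2-TZVP. Going from B3LYP-D3(BJ)/def2-SVP to ωB97X-D/def2-SVP//B3LYP-D3(BJ)/def2-SVP, in electronic energy in the gas phase, raises the barrier, counted from the reactant at its lowest located minimum, by 7.2 kcal/mol. Starting from the same method, going from B3LYP-D3(BJ)/def2-SVP to ωB97X-D/def2-TZVP//B3LYP-D3(BJ)/def2-SVP, in electronic energy in the gas phase, raises the barrier, counted from the reactant at its lowest located minimum, by 5.6 kcal/mol.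

Now the place where the step leads. The path's two minima give a reaction energy of -13.6 kcal/mol in electronic energy between the minima at the two ends of the path at ωB97M-V/def2-TZVP//B3LYP-D3(BJ)/def2-SVP in the gas phase. They also give a reaction energy of -18.1 kcal/mol in electronic energy between the minima at the two ends of the path at B3LYP-D3(BJ)/def2-SVP in the gas phase. The separated molecules give a reaction energy of -8.3 kcal/mol in electronic energy between the separate, relaxed molecules of the two sides at ωB97M-V/def2-TZVP//B3LYP-D3(BJ)/def2-SVP in the gas phase. The blind forecast of -18.0 kcal/mol for the reaction energy in electronic energy between the separate, relaxed molecules of the two sides at ωB97M-V/def2-TZVP//B3LYP-D3(BJ)/def2-SVP in the gas phase lies 9.7 kcal/mol under the calculated value.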